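Bonds to make and break, read off by label from the reaction as drawn: `C/[CH:2]=[C:3](C)\[C:7](C)=[CH:8]\O>>C[C@@H:2]1[C:3](C)=[C:7](C)[C@@H:8]1O`. This step is classed by the bonds that change in it: a carbon-carbon bond forms, a carbon-carbon single bond becomes a double bond and two carbon-carbon double bonds become single bonds; the other members are steps that start from one molecule, taken from a public data set and computed anew, that share this pattern. The sorting looks at the changing bonds and at which of them share an atom, at nothing beyond in the molecule; the members hold up to 10 non-hydrogen atoms. Start with what goes in, for my own later reference: one neutral open chain of eight non-hydrogen atoms, seven carbons and one oxygen. It is a conjugated diene, with C3-C2 and C7-C8 as its two double bonds and C7-C3 as the single bond joining them. C8 is the enol end of the chain and carries one hydrogen and a hydroxyl group. C2, the other end, carries one hydrogen and a methyl group. The inner atoms C3 and C7 each carry a methyl group and bear no hydrogen. Now the changes. C8-C2 forms between the two chain ends, and it is the one new bond of the step. C7-C8 drops to a single bond. C3-C2 drops to a single bond. C7-C3 rises to a double bond. At the saddle point the reacting atoms C2, C3, C7 and C8 form a ring of four atoms. The product `C[C:3]1=[C:7](C)[C@H:8](O)[C@@H:2]1C` is a cyclobutene, its ring double bond lying between the methyl-bearing C3 and C7, while C2 now bears hydrogen and methyl and C8 hydrogen and hydroxyl, each drawn as a stereocentre. On geometries from B3LYP-D3(BJ)/def2-SVP throughout: electronic energies in the gas phase, with barriers from the minimum at the reactant end of the path. This step's barrier is 39.1 kcal/mol at M06-2X/def2-TZVP and 37.5 kcal/mol at ωB97M-V/def2-TZVP: it moves by -1.6 kcal/mol. The class's own record, 388 steps computed alike: a median move of -1.5 kcal/mol, eight of ten from -1.9 kcal/mol to -1.1 kcal/mol: this step lies inside that span. For a next step of this class computed alike: add the class's median to the barrier at M06-2X/def2-TZVP and allow for 0.4 kcal/mol: in eight of ten or more of these steps the sum lay that near the barrier at ωB97M-V/def2-TZVP. Taken as it is, this step's barrier at M06-2X/def2-TZVP misses the one at ωB97M-V/def2-TZVP by 1.6 kcal/mol; adding the median gives 37.6 kcal/mol and leaves 0.1 kcal/mol: within the allowance. The 388 steps counted include this step.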